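How high is the barrier of this step, and which of its numbers counts as the barrier?

Let us start with the drawing: `Fc1cccc([C:2]([CH:9]=[CH2:6])=[N+:3]=[N-:1])c1>>Fc1cccc([C:2]2=[CH:9][CH2:6][N:1]=[N:3]2)c1`. C2 carries the diazo nitrogens, N3 and then N1 at the end of the chain. C2 also bears a fluorophenyl ring, with the fluorine meta to C2, and a vinyl group, C9 and its methylene end C6. Nothing but hydrogens stands on C6. One new bond forms, C6-N1, so a five-membered ring closes. C9-C2 rises to a double bond, and C6-C9 and C2-N3 drop to single bonds.

The step drawn here, read from left to right, is a 1,5-electrocyclisation of a vinyldiazo compound to a 3H-pyrazole.

The forecaster reasoned that the chain ends would have to twist and that the diazo group would lose part of its delocalisation. It reasoned that this cost would make up the barrier. The forecaster expected a release of energy, since a weakly bound diazo group would give way to a strong carbon-nitrogen single bond and an azo unit in the ring. Lost conjugation at the terminal alkene and pyramidalisation at C6 should temper that release.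

One convention governs all that comes next: energies are given in electronic energy at ωB97M-V/def2-TZVP//B3LYP-D3(BJ)/def2-SVP in the gas phase, unless something else is named, and a barrier is counted from the reactant at its lowest located minimum. Bare electronic energy is the natural start, and there the calculation arrives at a barrier of 24.8 kcal/mol in electronic energy above the reactant at its lowest located minimum at ωB97M-V/def2-TZVP//B3LYP-D3(BJ)/def2-SVP in the gas phase. The blind forecast of 19.0 kcal/mol for the barrier in electronic energy above the reactant at its lowest located minimum at ωB97M-V/def2-TZVP//B3LYP-D3(BJ)/def2-SVP in the gas phase lies 5.8 kcal/mol under the calculated value.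

Now let us walk through the other kinds of energy for the same saddle point. Zero-point energy is the next term, and with it the step shows a barrier of 24.0 kcal/mol in electronic energy with zero-point energy above the reactant at its lowest located minimum at ωB97M-V/def2-TZVP//B3LYP-D3(BJ)/def2-SVP in the gas phase. The enthalpy of activation is the heat content of the saddle point minus that of the reactant, with the zero-point and thermal energy of the molecule included. For this quantity the calculation has a barrier of 23.2 kcal/mol in enthalpy above the reactant at its lowest located minimum at ωB97M-V/def2-TZVP//B3LYP-D3(BJ)/def2-SVP in the gas phase. Free energy follows, with a barrier of 25.4 kcal/mol in free energy (harmonic, 1 atm) above the reactant at its lowest located minimum at ωB97M-V/def2-TZVP//B3LYP-D3(BJ)/def2-SVP in the gas phase. A separate treatment of the low modes brings a barrier of 24.9 kcal/mol in free energy (low modes after Grimme, 1 atm) above the reactant at its lowest located minimum at ωB97M-V/def2-TZVP//B3LYP-D3(BJ)/def2-SVP in the gas phase. The standard state comes last, and it brings a barrier of 25.4 kcal/mol in free energy (harmonic, 1 M) above the reactant at its lowest located minimum at ωB97M-V/def2-TZVP//B3LYP-D3(BJ)/def2-SVP in the gas phase and a barrier of 24.9 kcal/mol in free energy (low modes after Grimme, 1 M) above the reactant at its lowest located minimum at ωB97M-V/def2-TZVP//B3LYP-D3(BJ)/def2-SVP in the gas phase.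

There remains the starting point of the count. Here one molecule, `C=CC(=[N+]=[N-])c1cccc(F)c1`, does all the work, and the path has a first minimum of its own. Counting from there gives a barrier of 24.8 kcal/mol in electronic energy above the minimum at the reactant end of the path at ωB97M-V/def2-TZVP//B3LYP-D3(BJ)/def2-SVP in the gas phase.

Where does the step lead? It ends in `Fc1cccc(C2=CCN=N2)c1`. The calculation reports a reaction energy in electronic energy between the minima at the two ends of the path at B3LYP-D3(BJ)/def2-SVP in the gas phase that comes to -8.4 kcal/mol. It also has a reaction energy in electronic energy between the minima at the two ends of the path at ωB97M-V/def2-TZVP//B3LYP-D3(BJ)/def2-SVP in the gas phase that comes to -15.1 kcal/mol. This step shows a reaction energy in electronic energy between the separate, relaxed molecules of the two sides at ωB97M-V/def2-TZVP//B3LYP-D3(BJ)/def2-SVP in the gas phase that comes to -15.1 kcal/mol. The blind forecast of -20.0 kcal/mol for the reaction energy in electronic energy between the separate, relaxed molecules of the two sides at ωB97M-V/def2-TZVP//B3LYP-D3(BJ)/def2-SVP in the gas phase lies 4.9 kcal/mol under the calculated value.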